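`CC[C:7](/[CH:8]=[CH:6]\[CH:4]=[CH2:2])=[C:9]=O`

Let us start with what the drawing gives us. C7 carries an ethyl group and is double-bonded to C9, and C9 in turn is double-bonded to the oxygen. C7 also carries a chain of four carbons, C8, C6, C4 and C2, with double bonds at C8-C6 and C4-C2, and the chain ends in a methylene end at C2. On the board we write the step as `CC[C:7](/[CH:8]=[CH:6]\[CH:4]=[CH2:2])=[C:9]=O>>CC[C:7]1=[CH:8][CH:6]=[CH:4][CH2:2][C:9]1=O`.

As drawn, from left to right, this step is a six-electron ring closure of a dienylketene to a cyclohexa-2,4-dienone.

Reading the two sides, C9-C2 is the one new bond. C7-C8 and C6-C4 each rises to a double bond, and C9-C7, C8-C6 and C4-C2 each drops to a single bond. The ring of the drawn product holds six carbons, and the ethyl group stays on C7.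

We take the saddle point and the minima on both sides as optimised at B3LYP-D3(BJ)/def2-SVP, and every other level here is a single point on those geometries. How high is the barrier to this ring closure? And how far does that number differ from level to level?

For the energies, what follows is electronic energy at B3LYP-D3(BJ)/def2-SVP in the gas phase wherever nothing else is named, with each barrier counted from the reactant at its lowest located minimum.

We start from the geometry's own level and take the shifts one name after another, with the basis set and the dispersion term changing in the opening case. In electronic energy in the gas phase, the change from B3LYP-D3(BJ)/def2-SVP to B3LYP/6-31G(d)//B3LYP-D3(BJ)/def2-SVP raises the barrier, counted from the reactant at its lowest located minimum, by 1.4 kcal/mol. For the dispersion term on its own, at B3LYP-D3(BJ)/def2-SVP, in electronic energy, the D3(BJ) dispersion term lowers the barrier, counted from the reactant at its lowest located minimum, by 1.8 kcal/mol. With the basis set as the one change, in electronic energy in the gas phase, the change from B3LYP-D3(BJ)/def2-SVP to B3LYP-D3(BJ)/def2-TZVP//B3LYP-D3(BJ)/def2-SVP raises the barrier, counted from the reactant at its lowest located minimum, by 1.1 kcal/mol. Changing functional and basis set in the same move, in electronic energy in the gas phase, the change from B3LYP-D3(BJ)/def2-SVP to ωB97X-D/6-311+G(d,p)//B3LYP-D3(BJ)/def2-SVP raises the barrier, counted from the reactant at its lowest located minimum, by 2.9 kcal/mol.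

Turning to the barriers themselves, on the geometries optimised at B3LYP-D3(BJ)/def2-SVP, the saddle point's and those of the minima on both sides, the barrier in electronic energy above the reactant at its lowest located minimum in the gas phase comes to 9.7 kcal/mol at B3LYP-D3(BJ)/def2-SVP, 11.1 kcal/mol at B3LYP/6-31G(d), 11.5 kcal/mol at B3LYP/def2-SVP, 10.8 kcal/mol at B3LYP-D3(BJ)/def2-TZVP and 12.6 kcal/mol at ωB97X-D/6-311+G(d,p).

What about the two ends of the step, the open chain and the closed ring, level by level? We write them in a column of their own on the board. At the geometry's own level the calculation has a reaction energy in electronic energy between the separate, relaxed molecules of the two sides at B3LYP-D3(BJ)/def2-SVP in the gas phase that comes to -30.1 kcal/mol. Next in the column stands a reaction energy in electronic energy between the separate, relaxed molecules of the two sides at B3LYP/6-31G(d)//B3LYP-D3(BJ)/def2-SVP in the gas phase that comes to -29.5 kcal/mol. Beneath it we write a reaction energy in electronic energy between the separate, relaxed molecules of the two sides at B3LYP/def2-SVP//B3LYP-D3(BJ)/def2-SVP in the gas phase that comes to -28.6 kcal/mol. The column goes on with a reaction energy in electronic energy between the separate, relaxed molecules of the two sides at B3LYP-D3(BJ)/def2-TZVP//B3LYP-D3(BJ)/def2-SVP in the gas phase that comes to -26.7 kcal/mol. At the foot of the column we put a reaction energy in electronic energy between the separate, relaxed molecules of the two sides at ωB97X-D/6-311+G(d,p)//B3LYP-D3(BJ)/def2-SVP in the gas phase that comes to -31.0 kcal/mol.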